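`[N-:4]=[N+:2]=[O:3].CC(=O)OC[CH:1]=[C:9](C)C>>CC(=O)OC[C@@H:1]1[O:3][N:2]=[N:4][C:9]1(C)C`

`[N-:4]=[N+:2]=[O:3].COC(=O)[CH:1]=[C:9](C)C>>COC(=O)[C@H:1]1[O:3][N:2]=[N:4][C:9]1(C)C`

As drawn, from left to right, either reaction is a 1,3-dipolar cycloaddition of nitrous oxide to an alkene.

Single change between the two structures: the group on C1. The acetoxymethyl member has an acetoxymethyl group there, the methoxycarbonyl member a methoxycarbonyl group. That group sits directly on an atom that gains a bond. In the methoxycarbonyl member the carbonyl carbon is bonded to C1 itself; in the acetoxymethyl member a methylene carbon is bonded to C1, and the path out runs through that methylene and an oxygen to the carbonyl carbon. Rest of the drawing is shared. The alkene partner has its double bond between C1 and C9; C1 also bears one hydrogen, C9 two methyl groups. The other partner, nitrous oxide, is a three-atom chain, N4 to N2 to O3, drawn with a formal negative charge on N4 and a formal positive charge on N2. In both members O3-C1 forms and N4-C9 forms. C1-C9 drops to a single bond, and O3-N2 drops to a single bond. No bond breaks outright as drawn. Each product is a neutral five-membered ring running C1, O3, N2, N4, C9 and back to C1, with a double bond between the two nitrogens; C1 is a stereocentre.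

The two barriers have the same kind of zero: the separated molecules; one set of geometries, from the gas phase, serves both media; the barriers are given in electronic energy, all of them at B3LYP-D3(BJ)/def2-SVP; no lower barrier is named where the two lie within 1.0 kcal/mol. The barriers in the gas phase are 24.6 kcal/mol for the acetoxymethyl member and 27.3 kcal/mol for the methoxycarbonyl member, a gap of 2.7 kcal/mol with the acetoxymethyl member as the lower. In a conductor-like polarizable continuum model of acetonitrile the barrier is 24.2 kcal/mol for the acetoxymethyl member and 28.2 kcal/mol for the methoxycarbonyl member, a gap of 4.0 kcal/mol with the acetoxymethyl member as the lower. From the gas phase to the conductor-like model of acetonitrile the acetoxymethyl member's barrier moves by -0.4 kcal/mol and the methoxycarbonyl member's by +0.9 kcal/mol; the methoxycarbonyl member's barrier less the acetoxymethyl member's makes a gap of +2.7 kcal/mol before the change and of +4.0 kcal/mol after, a move of 1.3 kcal/mol. Taking the counted pairs of the class together, 245 pairs of 216 reactions, a gap moves by 0.5 kcal/mol in the median where a barrier moves by 0.4 kcal/mol (sizes alone), and by 1.0 kcal/mol or less in eight pairs of ten; the order that is called in the gas phase, in 136 pairs, stands in the conductor-like model of acetonitrile in 122, is turned round in none and is too close to call in 14; this pair is among those counted. If a further pair of this class is in question, the estimate of the gap in the conductor-like model of acetonitrile is the gap in the gas phase, to within 1.0 kcal/mol in eight cases of ten; a barrier by itself moves by 0.4 kcal/mol in the median, no further than a gap (0.5 kcal/mol); none of these numbers says how accurate the continuum model is. The gap of this pair moves by 1.3 kcal/mol, which lies beyond the 1.0 kcal/mol that covers eight cases of ten; the pair's order holds: the acetoxymethyl member has the lower barrier in the gas phase and in the conductor-like model of acetonitrile.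

How often such an estimate holds was counted on some computed cases of the class; for further cases it may hold less often.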